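Start with what sits on the reacting atoms in this drawing: `N[NH:3][CH:1]=[CH2:6]>>N[N@H+:3]1[CH2:6][CH-:1]1`. The class of this step gathers steps that start from one molecule, drawn from a public data set and recomputed alike, in each of which, as here, a carbon-nitrogen bond forms and a carbon-carbon double bond becomes a single bond. The sorting looks at the changing bonds and at which of them share an atom, at nothing beyond in the molecule; the members hold up to 10 non-hydrogen atoms. What do you have on the left? One open chain of four heavy atoms, a vinyl group joined to a hydrazine unit. N3 bears one hydrogen, an amino group and C1. C1 bears one hydrogen and is doubly bonded to C6, and C6 is a methylene end with two hydrogens. Is any atom charged on the left? No: the reactant is drawn neutral, and it holds no ring. Which atoms meet? N3 and C6, two atoms that are both joined to C1 in the reactant's chain, N3 by a single bond and C6 by the double bond. N3-C6 forms, and C1-C6 drops to a single bond. What is new on the right? A three-membered ring of N3, C1 and C6. N3, now bonded to both carbons, carries a formal positive charge, and C1, with its one hydrogen, carries a formal negative charge. The two charges stand on neighbouring ring atoms, and the product as drawn is neutral overall. On geometries from B3LYP-D3(BJ)/def2-SVP throughout: electronic energies in the gas phase, with barriers from the minimum at the reactant end of the path. This step's barrier is 77.6 kcal/mol at B3LYP/def2-SVP and 77.5 kcal/mol at B3LYP-D3(BJ)/def2-SVP: it moves by -0.1 kcal/mol. Its class, 96 steps computed alike, has a median of -0.4 kcal/mol for that change, with eight of ten from -1.3 kcal/mol to +0.4 kcal/mol: this step lies inside that span. A small median move, -0.4 kcal/mol: what counts on a next step of this class computed alike is the allowance, 0.9 kcal/mol around the barrier at B3LYP/def2-SVP with the median added: it held in eight of ten or more of these steps. 0.1 kcal/mol is this step's miss with nothing added, 0.3 kcal/mol its miss with the median added (77.6 kcal/mol gives 77.2 kcal/mol, against 77.5 kcal/mol at B3LYP-D3(BJ)/def2-SVP); the second is within the allowance; on this step the median added makes the miss larger, not smaller. This step is one of the 96 steps counted.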